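`CC(=O)OC[N+:4]([BH-:7](C)C)=[CH2:9]`

How far does the barrier of this hydrogen shift move when the group on N4 is changed from acetoxymethyl to trifluoromethyl?

Let us begin with the two drawings. The acetoxymethyl member runs as `CC(=O)OC[N+:4]([BH-:7](C)C)=[CH2:9]>>CC(=O)OC[N:4]([B:7](C)C)[CH3:9]`. The trifluoromethyl member starts from `C[BH-:7](C)[N+:4](C(F)(F)F)=[CH2:9]` and carries the same labels on its reacting atoms. In both reactants H7 sits on B7, two methyl groups sit on B7 as well, and B7 is joined to N4. N4 carries a formal plus charge and a double bond to the methylene carbon C9, while B7 carries a formal minus charge.

The drawn change is the same in both members: H7-C9 forms, B7-H7 breaks, and C9-N4 drops to a single bond. C9 ends as a methyl carbon, and both formal charges are gone from the product.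

The one group that differs stands on N4, the atom that links B7 and C9. It sits next to both ends of the shift and on neither of them. In the acetoxymethyl member a methylene stands between N4 and the oxygen of the ester. In the trifluoromethyl member a carbon with three fluorines stands directly on N4.

The forecaster reasoned that a trifluoromethyl group on the cationic nitrogen would make C9 more electron-poor and more eager to accept the hydride. It also expected that group to destabilise the reactant. The forecaster thought the acetoxymethyl group would withdraw only modestly, with its ester one carbon removed from N4. The forecaster concluded that the trifluoromethyl member would have the lower barrier, and it guessed a figure for the gap.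

What follows is electronic energy at ωB97M-V/def2-TZVP on geometries from B3LYP-D3(BJ)/def2-SVP in the gas phase wherever nothing else is named, with each barrier counted from the reactant at its lowest located minimum. The blind forecast that the trifluoromethyl member would have the lower barrier holds: the barrier in electronic energy above the reactant at its lowest located minimum at ωB97M-V/def2-TZVP//B3LYP-D3(BJ)/def2-SVP in the gas phase for the acetoxymethyl member, 24.2 kcal/mol, is higher than that for the trifluoromethyl member, 17.8 kcal/mol. Between the two members, the barrier in electronic energy above the reactant at its lowest located minimum at ωB97M-V/def2-TZVP//B3LYP-D3(BJ)/def2-SVP in the gas phase of the trifluoromethyl member lies 6.4 kcal/mol below that of the acetoxymethyl member. The blind forecast of 4.0 kcal/mol for the gap by which the trifluoromethyl member would lie below the other, both barriers taken in electronic energy above the reactant at its lowest located minimum at ωB97M-V/def2-TZVP//B3LYP-D3(BJ)/def2-SVP in the gas phase, came out 2.4 kcal/mol too small.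

Now look at each transition state. The charges are IAO charges and the bond orders are of Wiberg's kind, in the IAO basis, at B3LYP-D3(BJ)/def2-SVP. The transition state is early in both members. Start with the hydrogen's new partner, at the carbon end: H7-C9 at the transition state of the trifluoromethyl member, 1.91 Å, is shorter than that bond at the transition state of the acetoxymethyl member, 1.97 Å. Then comes the boron end of the shift: B7-H7 at the transition state of the acetoxymethyl member, 1.27 Å, and that bond at the transition state of the trifluoromethyl member, 1.26 Å, are about the same. For the atom that gives up H7, the charge on B7 at the transition state of the acetoxymethyl member, 0.07 e, is more negative than that at the transition state of the trifluoromethyl member, 0.13 e. At the end of the path, the reaction energy in electronic energy between the separate, relaxed molecules of the two sides at ωB97M-V/def2-TZVP//B3LYP-D3(BJ)/def2-SVP in the gas phase for the trifluoromethyl member, -48.0 kcal/mol, is lower than that for the acetoxymethyl member, -39.5 kcal/mol.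

Which distance goes along with the barrier in this pair?

In this pair the lower barrier in electronic energy above the reactant at its lowest located minimum at ωB97M-V/def2-TZVP//B3LYP-D3(BJ)/def2-SVP in the gas phase goes with the shorter H7-C9 distance at the transition state.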